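Let us read the left side of `c1cc(c(cc1/C=N/NC(C(N/N=C/c1c[c:7]c(c(S(=O)(O)=O)c1)OC[CH:3]=[CH2:6])=O)=O)S(O)(=O)=O)O>>c1c(c2[c:7](cc1/C=N/NC(=O)C(N/N=C/c1cc(S(O)(=O)=O)c(cc1)O)=O)[CH2:6][CH:3]CO2)S(O)(=O)=O` and see what surrounds the reacting atoms. C7 is a ring carbon that carries the unpaired electron. On one side of it stands a ring carbon with a hydrogen; on the other stands the ring carbon that holds the oxygen of the allyl group. The next ring carbon along bears a sulfonic acid group. The oxygen is bonded to a methylene group, and that to C3, which carries one hydrogen and is doubly bonded to C6, a terminal carbon with two hydrogens.

The drawing shows a closure of a six-membered ring by an aryl radical at an allyl group. One new bond forms, C6-C7. C6-C3 becomes single, and on the right of the board the unpaired electron sits on C3.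

So we have two questions for the geometry. How far apart are C6 and C7 in the transition structure, and how long is the bond between C6 and C3 there? On the left of the board we read C6-C3 at 1.32 Å at the reactant end of the path. The saddle point shows C6-C7 measuring 2.33 Å in the transition state, with C6-C3 at 1.34 Å in the transition structure. The optimised structure on the right has C6-C7 at 1.51 Å at the path's product end, with C6-C3 at 1.48 Å at the end of the path.

Now we can ask how high the climb is, and where the step finishes. Both geometries and energies are those of OrbMol v2, which is a neural network potential. For the energies, barriers start from the reactant-side minimum, in gas-phase free energy (low modes treated after Grimme, 298 K, 1 atm). The calculation shows a barrier of 6.9 kcal/mol. For the step as a whole we find a -37.3 kcal/mol reaction energy, from start to end of the path. The path began from one initial conformer. The potential mimics ωB97M-V in def2-TZVPD.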